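On seeing the two structures, the forecaster thought of a ring closure in a single event. The drawn molecules say this much on their own. Partner A is `[CH2-:7]/[O+:4]=[CH:3]\C`, which bears C3, O4 and C7, and partner B is `[CH2:2]=[CH:8]Cl`, which bears C2 and C8. In partner A the oxygen O4 is written with a positive charge and sits between two carbons: C3, which carries a methyl group and a hydrogen, and C7, a methylene end written with a negative charge. In partner B the chlorine stands on C8, and C2 is the plain methylene end of the double bond. The product `C[C@@H:3]1[O:4][CH2:7][CH2:2][C@@H:8]1Cl` is a five-membered ring with one oxygen in it, with the methyl group and the chlorine on neighbouring carbons. To get there, C3-C8 forms and C7-C2 forms, and the whole change reads `C/[CH:3]=[O+:4]\[CH2-:7].Cl[CH:8]=[CH2:2]>>C[C@@H:3]1[O:4][CH2:7][CH2:2][C@@H:8]1Cl`.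

The forecaster reasoned that a dipole of this kind has a very high-lying filled orbital and should therefore react readily with the alkene. It expected the saddle point to look like the two partners lying side by side, with bond making only starting there. On the two new bonds, the forecaster argued that C7 would carry the greater weight in the orbital that does the attacking. The forecaster thought that the chlorine would push the receiving orbital of the alkene toward C2. From both points it expected C7-C2 to be the shorter contact at the saddle point, and it expected C3-C8 to stay clearly longer. For the height of the climb, the forecaster assumed that fixing the two partners against each other would cost some free energy on top of a small intrinsic price. Its figure for the barrier should be read as that combination.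

Now to the calculation, beginning with the geometry of the exo saddle point. The contact between the two substituted carbons comes out as C3-C8 measuring 2.79 Å at the transition state. The forecast of 2.50 Å for C3-C8 came out 0.29 Å too short. The other contact, between the two methylene ends, appears as C7-C2 measuring 2.60 Å. On this distance, the forecast of 2.22 Å for C7-C2 came out 0.38 Å too short. For scale, the finished ring has C3-C8 measuring 1.54 Å at the product end of the path and C7-C2 measuring 1.53 Å.

How much bonding is there at these distances? A word on definitions comes before the answer: the charges are IAO charges and the bond orders are of Wiberg's kind, in the IAO basis, at B3LYP-D3(BJ)/def2-SVP. By that count the bond order of C3-C8 at the transition state, 0.14, and that of C7-C2, 0.18, are about the same. The double bond of partner B keeps a C8-C2 bond order of 1.78 at the transition state, and the carbon-oxygen link in partner A shows a C3-O4 bond order of 1.26. Turned into progress along the way to the ring, the two forming bonds have made 9% of their change in bond order on average. As to where the saddle point lies on the path, the blind forecast that the transition state would be early holds: this is an early transition state.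

The orbitals and the flow of charge are the next thing a bench chemist asks about. In the frontier energies, the gap from the HOMO of partner B to the LUMO of partner A at B3LYP-D3(BJ)/def2-SVP, 6.4 eV, is larger than the gap from the HOMO of partner A to the LUMO of partner B at B3LYP-D3(BJ)/def2-SVP, 4.4 eV. At the saddle point itself partner A has given up 0.08 e of charge at the transition state.

That leaves the energies. The convention is stated once: what follows is free energy (harmonic, 1 M) at ωB97M-V/def2-TZVP on geometries from B3LYP-D3(BJ)/def2-SVP in the gas phase wherever nothing else is named, with each barrier counted from the complex of the two partners. Closing the ring is computed with a reaction energy of -85.1 kcal/mol in free energy (harmonic, 1 M) between the minima at the two ends of the path at ωB97M-V/def2-TZVP//B3LYP-D3(BJ)/def2-SVP in the gas phase. A surrounding medium was tried as well: going from the gas phase to the SMD (solvation model based on density) continuum model of acetonitrile at B3LYP-D3(BJ)/def2-SVP, in electronic energy, moves the barrier, counted from the separated molecules, by 0.5 kcal/mol, which counts as about the same. The height of the climb was checked with a second functional, which yields a barrier in free energy (harmonic, 1 M) above the complex of the two partners at M06-2X/6-311+G(d,p)//B3LYP-D3(BJ)/def2-SVP in the gas phase that comes to 1.9 kcal/mol. The reference calculation arrives at a barrier in free energy (harmonic, 1 M) above the complex of the two partners at ωB97M-V/def2-TZVP//B3LYP-D3(BJ)/def2-SVP in the gas phase that comes to 1.9 kcal/mol. The blind forecast of 11.0 kcal/mol for the barrier in free energy (harmonic, 1 M) above the complex of the two partners at ωB97M-V/def2-TZVP//B3LYP-D3(BJ)/def2-SVP in the gas phase came out 9.1 kcal/mol too high.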